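`C/[C:1](O)=[CH:2]\[C:6](N)=[O:7]`

The bonds to deal with are C1-O7, C1-C2, C6-C2 and C6-O7, all of them in this one step: `C/[C:1](O)=[CH:2]\[C:6](N)=[O:7]>>C[C@@:1]1(O)[O:7][C:6](N)=[CH:2]1`. A class here gathers steps in which the same bonds change; in this step a carbon-oxygen bond forms, a carbon-carbon single bond becomes a double bond, a carbon-carbon double bond becomes a single bond and a carbon-oxygen double bond becomes a single bond; its fellow members are steps that start from one molecule, from a public data set, recomputed here. Of a structure only the changing bonds, and which of them have an atom in common, decide on membership; 9 non-hydrogen atoms is the largest member's size.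

The starting material is a small open-chain amide carrying an enol, built on a four-carbon chain. C1 holds a methyl group and a hydroxyl group and is double-bonded to C2. C2 carries one hydrogen and is joined to the amide carbon C6. C6 holds an amino group and the carbonyl oxygen O7. One molecule goes in and one comes out, an isomer of the first, with nothing lost or picked up. The two atoms that have to join are the carbonyl oxygen O7 and the enol carbon C1, and C1-O7 forms as the one new bond. C1-C2 drops to a single bond, C6-O7 drops to a single bond, and C6-C2 rises to a double bond. What is new in the product is a four-membered ring holding one oxygen and one carbon-carbon double bond. C1 is now a saturated ring carbon and a stereocentre, bearing methyl, hydroxyl and O7, while C6 bears the amino group and O7 on the double bond.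

Electronic energies in the gas phase, barriers from the minimum at the reactant end of the path; both levels on geometries from B3LYP-D3(BJ)/def2-SVP. This step's barrier reads 48.6 kcal/mol at B3LYP-D3(BJ)/def2-SVP and 45.7 kcal/mol at ωB97M-V/def2-TZVP, a move by -2.9 kcal/mol. Eight of ten of the 123 steps of its class computed alike show a move between -4.3 kcal/mol and -0.6 kcal/mol, with a median of -2.1 kcal/mol: this step lies inside that span. The class's median move, -2.1 kcal/mol, is smaller than the allowance, so it is the allowance that counts; take the barrier at B3LYP-D3(BJ)/def2-SVP of a next step computed alike and add the median of its class; the barrier at ωB97M-V/def2-TZVP should lie within 2.2 kcal/mol of that: it held in eight of ten or more of these steps. Taken as it is, this step's barrier at B3LYP-D3(BJ)/def2-SVP misses the one at ωB97M-V/def2-TZVP by 2.9 kcal/mol; adding the median gives 46.5 kcal/mol and leaves 0.8 kcal/mol: within the allowance. This step is one of the 123 steps counted.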